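`[CH:8]#[N+:9][O-:5].COC[CH:3]=[CH2:4]`

Let us put one position at the top of the board: the group on C8. We try five groups there: hydrogen, bromo, methyl, 4-fluorophenyl and 4-nitrophenyl. The reaction to keep in view is that of the hydrogen member, `[CH:8]#[N+:9][O-:5].COC[CH:3]=[CH2:4]>>COC[C@@H:3]1[CH:8]=[N:9][O:5][CH2:4]1`. Here `C#[N+][O-]` meets `C=CCOC`, and this second molecule is the partner in all five members.

What do all five share? Look at the chain of three atoms C8, N9 and O5. Each end of it takes up a new bond, so two bonds form: C8-C3 and O5-C4. The C3-C4 double bond drops to a single bond. C8-N9 is drawn as a triple bond in the reactant and as a double bond in the product. As drawn, the reactant carries a formal plus on N9 and a formal minus on O5, and the product carries neither. At the transition state the reacting atoms form a ring of five atoms. The product keeps a ring of five atoms, C3, C8, N9, O5 and C4, and the side chain with its ether oxygen stays on C3 in every member.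

Now, what differs? The varied group sits directly on C8, a reacting atom, and it stays there in the product, as `COC[C@@H:3]1[CH2:4][O:5][N:9]=[C:8]1Br` shows for bromine. We can sort the members by the atom bonded to C8. The hydrogen member stands alone, and so does the bromo member, `[O-:5][N+:9]#[C:8]Br`. The other three join C8 to carbon: the methyl member, `C[C:8]#[N+:9][O-:5]`, and then `[O-:5][N+:9]#[C:8]c1ccc(F)cc1` and `O=[N+]([O-])c1ccc([C:8]#[N+:9][O-:5])cc1`. These two aryl members form a pair of their own: each has a ring of six carbons on C8, with a fluorine atom or a nitro group on the ring carbon opposite that bond.

How high is the climb for each of them? Does the atom on C8 sort the barriers? And which other quantity changes from member to member along with the barrier, if any does?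

For the energies we now write up, unless something else is named, an energy here is an electronic energy at ωB97M-V/def2-TZVP on geometries from B3LYP-D3(BJ)/def2-SVP in the gas phase, and a barrier is counted from the separated molecules. We put hydrogen and bromine side by side on C8, and the barrier in electronic energy above the separated molecules at ωB97M-V/def2-TZVP//B3LYP-D3(BJ)/def2-SVP in the gas phase for the bromo member, 10.7 kcal/mol, is lower than that for the hydrogen member, 15.2 kcal/mol. Turning to two of the members with carbon on C8, the barrier in electronic energy above the separated molecules at ωB97M-V/def2-TZVP//B3LYP-D3(BJ)/def2-SVP in the gas phase for the methyl member, 13.6 kcal/mol, and that for the 4-fluorophenyl member, 14.3 kcal/mol, are about the same. The remaining entry on the board is a 14.0 kcal/mol barrier in electronic energy above the separated molecules at ωB97M-V/def2-TZVP//B3LYP-D3(BJ)/def2-SVP in the gas phase for the 4-nitrophenyl member. The whole column covers a range of 4.5 kcal/mol between the lowest and the highest value of the barrier in electronic energy above the separated molecules at ωB97M-V/def2-TZVP//B3LYP-D3(BJ)/def2-SVP in the gas phase in the series.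

Now we look at the saddle point itself. How far have the two new bonds come there? The bond orders are of Wiberg's kind, in the IAO basis, at B3LYP-D3(BJ)/def2-SVP. The transition state is early in all five members. Hydrogen and bromine again stand side by side: the two forming bonds have made 27% of their change in bond order on average at the transition state of the hydrogen member, while the two forming bonds have made 25% of their change in bond order on average at the transition state of the bromo member. The three groups joined through carbon come next: the two forming bonds have made 29% of their change in bond order on average at the transition state of the methyl member, the two forming bonds have made 30% of their change in bond order on average at the transition state of the 4-fluorophenyl member, and the two forming bonds have made 28% of their change in bond order on average at the transition state of the 4-nitrophenyl member.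

Then the two distances themselves, written beside each group. The optimised structure with hydrogen on C8 has lengths of 2.20 Å for C8-C3 and 2.37 Å for O5-C4 at the transition state of the hydrogen member, and beside it stand lengths of 2.28 Å for C8-C3 and 2.32 Å for O5-C4 at the transition state of the bromo member. With carbon on C8, the optimised structures have lengths of 2.21 Å for C8-C3 and 2.26 Å for O5-C4 at the transition state of the methyl member, lengths of 2.24 Å for C8-C3 and 2.24 Å for O5-C4 at the transition state of the 4-fluorophenyl member and lengths of 2.21 Å for C8-C3 and 2.28 Å for O5-C4 at the transition state of the 4-nitrophenyl member.

Does the O5-C4 distance at the transition state go along with the barrier here?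

Among the five members, in three of the six pairs that differ in both, the lower barrier in electronic energy above the separated molecules at ωB97M-V/def2-TZVP//B3LYP-D3(BJ)/def2-SVP in the gas phase goes with the shorter O5-C4 distance at the transition state, in the other three with the longer: the two do not go one way together.

Now the reaction energies. In rising order of the reaction energy in electronic energy between the separate, relaxed molecules of the two sides at ωB97M-V/def2-TZVP//B3LYP-D3(BJ)/def2-SVP in the gas phase: the bromo member, -58.4 kcal/mol; the 4-nitrophenyl member, -51.4 kcal/mol, and the 4-fluorophenyl member, -50.8 kcal/mol, about the same; the hydrogen member, -49.2 kcal/mol, and the methyl member, -48.9 kcal/mol, about the same.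

Does the reaction energy go along with the barrier here?

Among the five members, in every pair that differs in both, the lower barrier in electronic energy above the separated molecules at ωB97M-V/def2-TZVP//B3LYP-D3(BJ)/def2-SVP in the gas phase goes with the lower reaction energy between the separate, relaxed molecules of the two sides; in one further pair the barrier differs though the reaction energy does not.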